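Question: for the step `C/[N+:9]([CH2-:8])=[CH:4]\C#N.FC(F)(F)[C:3]#[CH:7]>>C[N:9]1[CH2:8][CH:7]=[C:3](C(F)(F)F)[C@@H:4]1C#N`, which bonds are made and lost, and where does this step stand in its class?

Two bonds have to be made, C4-C3 and C8-C7, and none breaks outright. C3-C7, a triple bond in the alkyne, is a double bond in the product. The step drawn here, read from left to right, is a 1,3-dipolar cycloaddition of an azomethine ylide to an alkyne.

On the left stands the azomethine ylide, an open chain in which N9 carries a formal positive charge and a methyl group. N9 is double-bonded to C4 and single-bonded to C8. C8 is a methylene end with a formal negative charge, and C4 bears one hydrogen and a cyano group. Beside it stands a terminal alkyne: C7 bears one hydrogen, and C3 bears the trifluoromethyl group. On the right stands one neutral molecule with a five-membered ring of N9, C8, C7, C3 and C4. The carbon-nitrogen double bond of the ylide is a single bond in this ring, and both formal charges are gone. The new C4-C3 bond joins the carbon bearing the cyano group to the carbon bearing the trifluoromethyl group. The new C8-C7 bond joins the methylene end to the hydrogen-bearing end of the alkyne. C4 is a stereocentre in the product, drawn with one configuration.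

Electronic energies in the gas phase are used throughout; both levels are run on one set of geometries, from B3LYP-D3(BJ)/def2-SVP; reaction energies are differences between the separate, relaxed molecules of the two sides. For this step the calculation gives a reaction energy of -73.0 kcal/mol at B3LYP/def2-SVP and of -79.6 kcal/mol at B3LYP-D3(BJ)/def2-SVP, a shift of -6.6 kcal/mol. Over 482 counted steps of this class, the same change of level shifts the reaction energy by -7.4 kcal/mol in the median, by -9.2 kcal/mol to -6.0 kcal/mol in eight of ten; among those counted, this step lies inside that span. Given a further step of the class, the reaction energy at B3LYP-D3(BJ)/def2-SVP is estimated as the one at B3LYP/def2-SVP less 7.4 kcal/mol, usually to within 1.8 kcal/mol (how far that span reaches from its median); such a margin covers the move from one level to the other and says nothing of the error left at the second. For this step the rule yields -73.0 kcal/mol less 7.4 kcal/mol, that is -80.4 kcal/mol; the value computed at B3LYP-D3(BJ)/def2-SVP is -79.6 kcal/mol; the two values lie 0.8 kcal/mol apart, inside the margin.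

How often such an estimate holds was counted on some computed cases of the class; for further cases it may hold less often.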